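`C[C:7]#[N+:6][N-:2]c1ccc(C#N)cc1.c1csc([CH:1]=[O:9])c1`

Three groups sit on the reacting atoms as drawn: a methyl group on C7, a para-cyanophenyl group on N2, and a thiophene ring on C1, attached there through the ring carbon next to sulfur. The labelled reaction is `C[C:7]#[N+:6][N-:2]c1ccc(C#N)cc1.c1csc([CH:1]=[O:9])c1>>C[C:7]1=[N:6][N:2](c2ccc(C#N)cc2)[C@H:1](c2cccs2)[O:9]1`. As drawn, from left to right, this step is a 1,3-dipolar cycloaddition of a nitrile imine to a carbonyl group. The nitrile imine `C[C:7]#[N+:6][N-:2]c1ccc(C#N)cc1` is an open chain of three atoms, C7, N6 and N2. Its drawing has a triple bond between C7 and N6, a single bond between N6 and N2, a formal positive charge on N6 and a formal negative charge on N2. The carbonyl partner `[O:9]=[CH:1]c1cccs1` is an aldehyde, in which C1 carries one hydrogen and is double-bonded to O9. The product `C[C:7]1=[N:6][N:2](c2ccc(C#N)cc2)[C@H:1](c2cccs2)[O:9]1` is drawn as a neutral molecule with a five-membered ring made up of C7, N6, N2, C1 and O9. The new bond C7-O9 joins the carbon end of the chain to the carbonyl oxygen. The new bond N2-C1 joins the nitrogen end of the chain to the carbonyl carbon. The triple bond C7-N6 of the reactant is drawn as a double bond in the product, and O9-C1 drops to a single bond. In the product, C7 carries O9 by a single bond, and O9 links C7 to C1. N2 has three single bonds, to N6, to C1 and to its aryl carbon. C1 bears four different substituents and is a stereocentre, drawn with one configuration. Both levels are run on one set of geometries, from B3LYP-D3(BJ)/def2-SVP; electronic energies in the gas phase are used throughout; each reaction energy is taken between the separate, relaxed molecules of the two sides. From M06-2X/def2-TZVP to ωB97M-V/def2-TZVP this step's reaction energy goes from -51.8 kcal/mol to -55.7 kcal/mol; that is a shift of -3.9 kcal/mol. Among the 80 steps counted for this class, the median shift is -2.0 kcal/mol and eight of ten fall between -3.3 kcal/mol and -1.4 kcal/mol; this step is among those counted and lies under that span. On a further step of the class, its reaction energy at M06-2X/def2-TZVP less 2.0 kcal/mol stands for the one at ωB97M-V/def2-TZVP; 1.3 kcal/mol is the margin, as far as that span reaches from the median; what the margin covers is the shift's spread among the counted steps, not the error of either level; 1.3 kcal/mol of margin on a median of 2.0 kcal/mol is more than half: what carries to a further step is the direction of the shift more than its size. This step by the rule: -51.8 kcal/mol less 2.0 kcal/mol comes to -53.8 kcal/mol; the calculation at ωB97M-V/def2-TZVP has -55.7 kcal/mol; the two values lie 1.9 kcal/mol apart, outside the margin; the rule aside, 3.9 kcal/mol separates the value at M06-2X/def2-TZVP from the value at ωB97M-V/def2-TZVP.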